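The ylide `CC/[CH:4]=[N+:2](/C)[CH2-:6]` bears an ethyl group and one hydrogen on C4 and two hydrogens on C6, and N2 between them bears a methyl group. N2 carries a formal positive charge, C6 carries a formal negative charge, and a double bond joins C4 to N2. The alkyne `FC(F)[C:7]#[CH:5]` bears a difluoromethyl group on C7 and a hydrogen on C5. Each partner thus presents one substituted carbon and one unsubstituted carbon to the other. The two ends of the ylide can meet the two alkyne carbons in two ways. The path called substituted carbon at substituted carbon is `CC/[CH:4]=[N+:2](/C)[CH2-:6].FC(F)[C:7]#[CH:5]>>CC[C@H:4]1[N:2](C)[CH2:6][CH:5]=[C:7]1C(F)F`: C4-C7 and C6-C5 form, and the product is `CC[C@@H:4]1[C:7](C(F)F)=[CH:5][CH2:6][N:2]1C`, with the difluoromethyl group on the ring carbon next to C4. The path called substituted carbon at unsubstituted carbon is `CC/[CH:4]=[N+:2](/C)[CH2-:6].FC(F)[C:7]#[CH:5]>>CC[C@H:4]1[N:2](C)[CH2:6][C:7](C(F)F)=[CH:5]1`: C4-C5 and C6-C7 form, and the product is `CC[C@@H:4]1[CH:5]=[C:7](C(F)F)[CH2:6][N:2]1C`, with the hydrogen-bearing C5 next to C4. Each drawing shows two new carbon-carbon bonds. Each product is a five-membered ring of C4, N2, C6, C5 and C7, and its formal charges are gone. In both paths C4-N2 drops to a single bond. The triple bond between C5 and C7 becomes the double bond of the ring. C4 becomes a stereocentre in both products. The ethyl, methyl and difluoromethyl groups appear unchanged on the product side.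

The forecaster reasoned that the ylide would be the electron-rich partner and that the two fluorines would leave the alkyne electron-poor. C5 was expected to be mildly the more electrophilic alkyne carbon. The forecaster thought, probably mistakenly, that the ethyl group would make C4 the more nucleophilic ylide carbon (an alkyl donor tends to make the far carbon, here C6, the more nucleophilic one). It reasoned that C4 should then pair with C5 and C6 with C7. The forecaster argued that the other pairing would set the ethyl group on C4 directly against the difluoromethyl group on C7. It judged that both effects would point the same way. The forecaster expected that the substituted carbon at unsubstituted carbon path would have the lower barrier. Unless something else is named, an energy here is an electronic energy at ωB97M-V/def2-TZVP on geometries from B3LYP-D3(BJ)/def2-SVP in the gas phase and a barrier is counted from the separated molecules. The blind forecast that the substituted carbon at unsubstituted carbon path would have the lower barrier does not hold: the barrier in electronic energy above the separated molecules at ωB97M-V/def2-TZVP//B3LYP-D3(BJ)/def2-SVP in the gas phase on the substituted carbon at unsubstituted carbon path, -3.2 kcal/mol, and that on the substituted carbon at substituted carbon path, -3.6 kcal/mol, are about the same.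

Set side by side, the barrier in electronic energy above the separated molecules at ωB97M-V/def2-TZVP//B3LYP-D3(BJ)/def2-SVP in the gas phase of the substituted carbon at substituted carbon path and that of the substituted carbon at unsubstituted carbon path lie 0.4 kcal/mol apart, which counts as about the same. The substituted carbon at substituted carbon path and the substituted carbon at unsubstituted carbon path lie too close to name a winner.

What do the two transition states look like? In each, the reacting atoms form a ring of five atoms. How far have the new bonds come at that point? By bond order is meant the Wiberg bond order in the IAO basis, by charge the IAO charge, at B3LYP-D3(BJ)/def2-SVP. C4-C5 stands at 14% of its change in bond order at the transition state of the substituted carbon at unsubstituted carbon path, and C6-C7 stands at 13% of its change in bond order. At the transition state of the substituted carbon at unsubstituted carbon path, C4-C5 and C6-C7 are about equally far along. Turning to the other orientation, C4-C7 stands at 12% of its change in bond order at the transition state of the substituted carbon at substituted carbon path, and C6-C5 stands at 15% of its change in bond order. C6-C5 and C4-C7 are about equally far along at the transition state of the substituted carbon at substituted carbon path. Placed along the reaction coordinate, the transition state is early in both paths.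

How is charge spread over the reacting carbons? The two paths are about the same in the charge on C4 and the charge on C6, all at the transition state. On the alkyne carbons, the orientation that joins C4 to C5 has -0.21 e on C5 at the transition state of the substituted carbon at unsubstituted carbon path and -0.11 e on C7. The orientation that joins C4 to C7 has -0.21 e on C5 at the transition state of the substituted carbon at substituted carbon path and -0.12 e on C7.

The two ring products remain to be compared. For these, the reaction energy in electronic energy between the separate, relaxed molecules of the two sides at ωB97M-V/def2-TZVP//B3LYP-D3(BJ)/def2-SVP in the gas phase on the substituted carbon at unsubstituted carbon path, -91.8 kcal/mol, and that on the substituted carbon at substituted carbon path, -92.2 kcal/mol, are about the same. Finally, the barrier in electronic energy above the separated molecules at B3LYP-D3(BJ)/def2-SVP in the gas phase on the substituted carbon at unsubstituted carbon path, -6.6 kcal/mol, and that on the substituted carbon at substituted carbon path, -7.2 kcal/mol, are about the same.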